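The case under discussion is `COc1cc([C:5](=[CH2:4])c2ccsc2)cc(OC)c1OC.C1C[CH:8]CCC1>>COc1c(c(OC)cc(c1)[C:5]([CH2:4][CH:8]1CCCCC1)c1ccsc1)OC`. As drawn, C5 carries a thienyl ring and a trimethoxyphenyl ring, and C4 is the unsubstituted methylene carbon joined to C5 by the double bond. The other reactant is the cyclohexyl radical, whose unpaired electron sits on the ring carbon C8. The product is drawn with the radical centre on C5, next to both aryl rings, and with the cyclohexyl group on C4. Between the drawings C4-C8 forms, and C4-C5 falls to a single bond.

What happens here is an attack of a carbon radical at the methylene carbon of a vinyl arene.

The forecaster reasoned that the cyclohexyl radical would add readily to a conjugated alkene. It argued that strong exothermicity should give an early transition state. It expected only limited polar assistance from an alkene with donating methoxy groups and a thiophene ring, and it reasoned that some intrinsic barrier would remain. The forecaster thought that contact between the partners would be partly given up at the transition state. A somewhat tighter transition state should then add a further increment in free energy. The forecaster judged that an early carbon-carbon forming transition state should have a long C4-C8 distance.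

The alkene of the substrate has a C4-C5 separation of 1.33 Å at the reactant end. The computed saddle point shows a C4-C8 separation of 2.35 Å at the saddle point, beside a C4-C5 separation of 1.36 Å at the saddle point. On the new bond, the guess of 2.32 Å for C4-C8 turned out 0.03 Å too short. The bonded carbons of the product show C4-C8 of length 1.55 Å at the product end of the path, beside C4-C5 at 1.50 Å at the end of the path.

The remaining question is how high the step stands. For the energies, counting starts at the two partners' complex, in gas-phase free energy (1 atm, 298 K, Grimme's treatment of low modes). The neural network potential OrbMol v2 produced both energies and geometries. The addition of the radical has a barrier of 7.2 kcal/mol. The blind forecast of 8.0 kcal/mol for the barrier lay 0.8 kcal/mol too high. The overall balance of the step is a reaction energy of -23.7 kcal/mol, between the path's two minima. The start is one located arrangement of the partners, in one conformer, which need not be the lowest. The potential was built to copy ωB97M-V in def2-TZVPD.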